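Notes to self on one step and three levels. The drawn structures come first: `C[C:7](=O)[C@H:2](C)/[N:1]=[CH:3]\N>>C[C:7](=O)[C@@H:3](N)/[N:1]=[CH:2]\C`. On the left, C2 carries a methyl group, a hydrogen and the acetyl group, whose carbonyl carbon is C7. C2 is also bonded to N1, and N1 is double-bonded to C3, which carries a hydrogen and an amino group. On the right, the acetyl group sits on C3, beside the amino group, and N1 is double-bonded to C2, which still has its methyl group and hydrogen. Reading across, C7-C3 forms, C2-C7 breaks, C2-N1 rises to a double bond and C3-N1 drops to a single bond. So the acetyl group moves from C2 to C3 across N1. At the saddle point the reacting atoms C2, N1, C3 and C7 form a ring of four atoms.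

The saddle point and the minima on both sides were optimised at B3LYP-D3(BJ)/def2-SVP in gas phase. The other two levels are single points on those geometries, B3LYP/def2-SVP and then M06-2X/def2-TZVP. How high is the barrier at each level? How large is the reaction energy? How far do the numbers differ from one level to the next?

The level is B3LYP-D3(BJ)/def2-SVP in the gas phase and the energies are given in electronic energy, unless something else is named; a barrier is counted from the minimum at the reactant end of the path. Starting from the optimisation's own numbers, the step has a barrier of 73.2 kcal/mol in electronic energy above the minimum at the reactant end of the path at B3LYP-D3(BJ)/def2-SVP in the gas phase. The first single point gives the step a barrier of 73.8 kcal/mol in electronic energy above the minimum at the reactant end of the path at B3LYP/def2-SVP//B3LYP-D3(BJ)/def2-SVP in the gas phase. For the second single point, the step comes out with a barrier of 74.9 kcal/mol in electronic energy above the minimum at the reactant end of the path at M06-2X/def2-TZVP//B3LYP-D3(BJ)/def2-SVP in the gas phase.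

Now the other end of the path, where the two drawn structures differ in the carbon that holds the acetyl group and the carbon double-bonded to N1. The optimised minima carry a 13.8 kcal/mol reaction energy in electronic energy between the minima at the two ends of the path at B3LYP-D3(BJ)/def2-SVP in the gas phase. The first single point assigns the step a 13.6 kcal/mol reaction energy in electronic energy between the minima at the two ends of the path at B3LYP/def2-SVP//B3LYP-D3(BJ)/def2-SVP in the gas phase. The second one assigns it a 12.3 kcal/mol reaction energy in electronic energy between the minima at the two ends of the path at M06-2X/def2-TZVP//B3LYP-D3(BJ)/def2-SVP in the gas phase.

What remains is the size of each shift in the barrier, taken in the same order of levels. At B3LYP-D3(BJ)/def2-SVP, in electronic energy, the D3(BJ) dispersion term moves the barrier, counted from the minimum at the reactant end of the path, by 0.6 kcal/mol, which counts as about the same. For the remaining level, going from B3LYP-D3(BJ)/def2-SVP to M06-2X/def2-TZVP//B3LYP-D3(BJ)/def2-SVP, in electronic energy in the gas phase, raises the barrier, counted from the minimum at the reactant end of the path, by 1.7 kcal/mol.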